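`O=[C:6]1[CH:4]=[CH:7][C@@:5]1(F)c1ccoc1`

Before any energy, what do the structures themselves say? C5 carries a fluorine atom and a furan ring, the ring bound through a carbon that is not next to its oxygen. C5 is also bonded to C6, the carbonyl carbon, and to C7. The four carbons C6, C4, C7 and C5 make up a four-membered ring, with a double bond between C4 and C7. The step as drawn is `O=[C:6]1[CH:4]=[CH:7][C@@:5]1(F)c1ccoc1>>O=[C:6]=[CH:4]/[CH:7]=[C:5](/F)c1ccoc1`.

As drawn, from left to right, this step is an electrocyclic ring opening of a cyclobutenone to a vinylketene.

What has to change? C6-C5 breaks. C6-C4 rises to a double bond. C7-C5 rises to a double bond. C4-C7 drops to a single bond. The fluorine atom and the furan ring stay on C5.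

What stands behind the energies of this change? The saddle point and the minima on either side were optimised at B3LYP-D3(BJ)/def2-SVP, and every other level here is a single point on those geometries. That leaves three things to establish. How high is the barrier at the geometry's own level? What do the other levels give? How far does each stand from that first figure?

Unless something else is named, an energy here is an electronic energy at B3LYP-D3(BJ)/def2-SVP in the gas phase, and a barrier is counted from the minimum at the reactant end of the path. For this ring opening, the calculation finds a barrier in electronic energy above the minimum at the reactant end of the path at B3LYP-D3(BJ)/def2-SVP in the gas phase that comes to 22.0 kcal/mol. What remains with the dispersion term left out? The step then has a barrier in electronic energy above the minimum at the reactant end of the path at B3LYP/def2-SVP//B3LYP-D3(BJ)/def2-SVP in the gas phase that comes to 22.7 kcal/mol. What of a different basis set, with the dispersion term back in place? One alternative yields a barrier in electronic energy above the minimum at the reactant end of the path at B3LYP-D3(BJ)/6-31G(d)//B3LYP-D3(BJ)/def2-SVP in the gas phase that comes to 22.3 kcal/mol. A second alternative yields a barrier in electronic energy above the minimum at the reactant end of the path at B3LYP-D3(BJ)/def2-TZVP//B3LYP-D3(BJ)/def2-SVP in the gas phase that comes to 21.2 kcal/mol. And what do two further functionals give? One of them delivers a barrier in electronic energy above the minimum at the reactant end of the path at M06-2X/def2-TZVP//B3LYP-D3(BJ)/def2-SVP in the gas phase that comes to 25.5 kcal/mol. The other delivers a barrier in electronic energy above the minimum at the reactant end of the path at ωB97M-V/def2-TZVP//B3LYP-D3(BJ)/def2-SVP in the gas phase that comes to 26.7 kcal/mol.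

The barrier is only one end of the question; how do the two minima stand to each other? The step comes with a reaction energy in electronic energy between the minima at the two ends of the path at B3LYP-D3(BJ)/def2-SVP in the gas phase that comes to -9.1 kcal/mol. With the dispersion term left out, there is a reaction energy in electronic energy between the minima at the two ends of the path at B3LYP/def2-SVP//B3LYP-D3(BJ)/def2-SVP in the gas phase that comes to -8.7 kcal/mol. The two other basis sets bring a reaction energy in electronic energy between the minima at the two ends of the path at B3LYP-D3(BJ)/6-31G(d)//B3LYP-D3(BJ)/def2-SVP in the gas phase that comes to -7.3 kcal/mol and a reaction energy in electronic energy between the minima at the two ends of the path at B3LYP-D3(BJ)/def2-TZVP//B3LYP-D3(BJ)/def2-SVP in the gas phase that comes to -9.9 kcal/mol. The two further functionals bring a reaction energy in electronic energy between the minima at the two ends of the path at M06-2X/def2-TZVP//B3LYP-D3(BJ)/def2-SVP in the gas phase that comes to -7.5 kcal/mol and a reaction energy in electronic energy between the minima at the two ends of the path at ωB97M-V/def2-TZVP//B3LYP-D3(BJ)/def2-SVP in the gas phase that comes to -4.0 kcal/mol.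

A careful reader still wants each barrier set against the geometry's own level, with direction and size stated. The dispersion term comes up for its own account: at B3LYP-D3(BJ)/def2-SVP, in electronic energy, the D3(BJ) dispersion term moves the barrier, counted from the minimum at the reactant end of the path, by 0.6 kcal/mol, which counts as about the same. On the side of the basis sets, in electronic energy in the gas phase, the change from B3LYP-D3(BJ)/def2-SVP to B3LYP-D3(BJ)/6-31G(d)//B3LYP-D3(BJ)/def2-SVP moves the barrier, counted from the minimum at the reactant end of the path, by 0.3 kcal/mol, which counts as about the same. For the second basis set, in electronic energy in the gas phase, the change from B3LYP-D3(BJ)/def2-SVP to B3LYP-D3(BJ)/def2-TZVP//B3LYP-D3(BJ)/def2-SVP moves the barrier, counted from the minimum at the reactant end of the path, by 0.8 kcal/mol, which counts as about the same. That leaves the two further functionals, taken in the order used above. For the one, in electronic energy in the gas phase, the change from B3LYP-D3(BJ)/def2-SVP to M06-2X/def2-TZVP//B3LYP-D3(BJ)/def2-SVP raises the barrier, counted from the minimum at the reactant end of the path, by 3.5 kcal/mol. For the other, in electronic energy in the gas phase, the change from B3LYP-D3(BJ)/def2-SVP to ωB97M-V/def2-TZVP//B3LYP-D3(BJ)/def2-SVP raises the barrier, counted from the minimum at the reactant end of the path, by 4.7 kcal/mol.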